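The step drawn as `CC[C:6](C)=[N+:7]=[N-:8].c1cc(C[C:2]#[CH:9])co1>>CC[C@@:6]1(C)[N:7]=[N:8][CH:9]=[C:2]1Cc1ccoc1` asks for two new bonds, C6-C2 and N8-C9. C6 is the diazo carbon, which carries a methyl and an ethyl group, and N8 is the terminal nitrogen of the same unit. C9 is the terminal alkyne carbon with its hydrogen, and C2 is the inner alkyne carbon, which bears the methylene link to the furan ring. C6-N7 drops to a single bond, and C2-C9 drops to a double bond. The product holds a five-membered ring of C6, N7, N8, C9 and C2, with the furan ring drawn alike on both sides.

The step drawn here, read from left to right, is a 1,3-dipolar cycloaddition of a diazo compound to an alkyne.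

Two matters stay open. How high does the saddle point of this step stand above the two separated molecules? And how far do that height and the reaction energy differ from one level of theory to another?

The saddle point and the minima on both sides were optimised at B3LYP-D3(BJ)/def2-SVP, and every other level in this discussion is a single point on those structures. Unless the sentence names something else, read every energy as electronic energy at B3LYP-D3(BJ)/def2-SVP in the gas phase and every barrier as measured from the separated molecules. For the structures as optimised, the calculation gives a barrier of 8.2 kcal/mol at B3LYP-D3(BJ)/def2-SVP in the gas phase, in electronic energy, above the separated molecules. The step as a whole carries a reaction energy of -58.7 kcal/mol at B3LYP-D3(BJ)/def2-SVP in the gas phase, in electronic energy, between the separate, relaxed molecules of the two sides. This barrier is the reference for each shift that comes next.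

The first single point changes the functional and the basis set alike. On the saddle point and the minima it yields a barrier of 11.7 kcal/mol at ωB97M-V/def2-TZVP//B3LYP-D3(BJ)/def2-SVP in the gas phase, in electronic energy, above the separated molecules. For the whole step the same single points return a reaction energy of -62.0 kcal/mol at ωB97M-V/def2-TZVP//B3LYP-D3(BJ)/def2-SVP in the gas phase, in electronic energy, between the separate, relaxed molecules of the two sides. Going from B3LYP-D3(BJ)/def2-SVP to ωB97M-V/def2-TZVP//B3LYP-D3(BJ)/def2-SVP, in electronic energy in the gas phase, raises the barrier, counted from the separated molecules, by 3.5 kcal/mol.

Two further single points remain, which share a functional and differ in basis set. Take the first of the pair. Its single point on the saddle point comes out as a barrier of 13.5 kcal/mol at ωB97X-D/def2-TZVP//B3LYP-D3(BJ)/def2-SVP in the gas phase, in electronic energy, above the separated molecules. Across the step, the computed value is a reaction energy of -60.4 kcal/mol at ωB97X-D/def2-TZVP//B3LYP-D3(BJ)/def2-SVP in the gas phase, in electronic energy, between the separate, relaxed molecules of the two sides. Going from B3LYP-D3(BJ)/def2-SVP to ωB97X-D/def2-TZVP//B3LYP-D3(BJ)/def2-SVP, in electronic energy in the gas phase, raises the barrier, counted from the separated molecules, by 5.3 kcal/mol.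

The second of the pair stands on the same structures. Its single points yield a barrier of 11.3 kcal/mol at ωB97X-D/6-311+G(d,p)//B3LYP-D3(BJ)/def2-SVP in the gas phase, in electronic energy, above the separated molecules. For the step as a whole they return a reaction energy of -62.9 kcal/mol at ωB97X-D/6-311+G(d,p)//B3LYP-D3(BJ)/def2-SVP in the gas phase, in electronic energy, between the separate, relaxed molecules of the two sides. Going from B3LYP-D3(BJ)/def2-SVP to ωB97X-D/6-311+G(d,p)//B3LYP-D3(BJ)/def2-SVP, in electronic energy in the gas phase, raises the barrier, counted from the separated molecules, by 3.1 kcal/mol.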